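All right, let us put the step on the board and read it slowly: `CC(C)/[N:9]=[C:8](\C)[N-:7][N+:1]#[C:6]C(F)(F)F>>CC(C)[n:9]1[c:8](C)[n:7][n:1][c:6]1C(F)(F)F`. On the left, C6 carries the trifluoromethyl group and is triply bonded to N1, which bears the formal positive charge. Next door, N7 bears the formal negative charge. C8 carries a methyl group, and N9, doubly bonded to C8, carries an isopropyl group. As drawn, from left to right, this step is a ring closure of an N-imidoyl nitrile imine to a 4H-1,2,4-triazole. The product holds a five-membered ring with three nitrogen atoms in it. C6-N9 is the one new bond drawn. Around the new bond, N1-C6 drops from a triple to a double bond, N7-C8 rises to a double bond and C8-N9 drops to a single bond.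

Now, what do we mean when we say the barrier of this step? How high is the saddle point? From which starting point do we count it? If we keep the geometries and swap the level of theory, how far does the number travel? And does a continuum medium move it at all?

Before any number, we agree on the setting, unless another is named: electronic energy, ωB97M-V/def2-TZVP//B3LYP-D3(BJ)/def2-SVP, the gas phase, with a barrier measured from the reactant at its lowest located minimum. The saddle point of this step gives a barrier that comes to 3.1 kcal/mol above the reactant at its lowest located minimum, in electronic energy at ωB97M-V/def2-TZVP//B3LYP-D3(BJ)/def2-SVP in the gas phase. A second starting point lies on the path itself, the minimum at its reactant end. Here the calculation has a barrier that comes to 3.1 kcal/mol above the minimum at the reactant end of the path, in electronic energy at ωB97M-V/def2-TZVP//B3LYP-D3(BJ)/def2-SVP in the gas phase.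

Next we hold the structures still and change only the way the energy is evaluated. With the saddle point and the minima on both sides kept as optimised at B3LYP-D3(BJ)/def2-SVP, the barrier in electronic energy above the reactant at its lowest located minimum in the gas phase comes to 3.6 kcal/mol at B3LYP-D3(BJ)/def2-SVP, 5.2 kcal/mol at M06-2X/def2-TZVP, 4.0 kcal/mol at PBE0-D3(BJ)/def2-SVP, 4.3 kcal/mol at ωB97X-D/def2-TZVP and 3.1 kcal/mol at ωB97M-V/def2-TZVP. Each of these can go beside the level of the geometries themselves, one at a time. We begin on the left of the board: set against B3LYP-D3(BJ)/def2-SVP, M06-2X/def2-TZVP//B3LYP-D3(BJ)/def2-SVP raises the barrier, counted from the reactant at its lowest located minimum, by 1.6 kcal/mol; both barriers are in electronic energy in the gas phase. The next comparison runs the same way: set against B3LYP-D3(BJ)/def2-SVP, PBE0-D3(BJ)/def2-SVP//B3LYP-D3(BJ)/def2-SVP moves the barrier, counted from the reactant at its lowest located minimum, by 0.4 kcal/mol: the two values count as about the same; both barriers are in electronic energy in the gas phase. The third completes the column: set against B3LYP-D3(BJ)/def2-SVP, ωB97X-D/def2-TZVP//B3LYP-D3(BJ)/def2-SVP moves the barrier, counted from the reactant at its lowest located minimum, by 0.7 kcal/mol: the two values count as about the same; both barriers are in electronic energy in the gas phase.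

Last we turn to the medium. The barrier, counted from the reactant at its lowest located minimum, moves by 0.1 kcal/mol on the way from the gas phase into a conductor-like polarizable continuum model of acetonitrile, at B3LYP-D3(BJ)/def2-SVP, in electronic energy: the two values count as about the same. A second continuum treatment of that solvent comes next: the barrier, counted from the reactant at its lowest located minimum, moves by 0.1 kcal/mol on the way from the gas phase into the SMD (solvation model based on density) continuum model of acetonitrile, at B3LYP-D3(BJ)/def2-SVP, in electronic energy: the two values count as about the same. Then we change the solvent: the barrier, counted from the reactant at its lowest located minimum, moves by 0.1 kcal/mol on the way from the gas phase into a conductor-like polarizable continuum model of toluene, at B3LYP-D3(BJ)/def2-SVP, in electronic energy: the two values count as about the same. Its second treatment closes the list: the barrier, counted from the reactant at its lowest located minimum, moves by 0.1 kcal/mol on the way from the gas phase into the SMD (solvation model based on density) continuum model of toluene, at B3LYP-D3(BJ)/def2-SVP, in electronic energy: the two values count as about the same.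

Where does the step lead? The path ends with a reaction energy of -62.4 kcal/mol between the minima at the two ends of the path, in electronic energy at B3LYP-D3(BJ)/def2-SVP in the gas phase. The calculation finds a reaction energy of -69.5 kcal/mol between the minima at the two ends of the path, in electronic energy at ωB97M-V/def2-TZVP//B3LYP-D3(BJ)/def2-SVP in the gas phase.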